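`C=[C:8](C/[C:6](O)=[C:2](/C)O)[OH:4]`

Which bonds have to be made and broken among C2, C6, C8 and O4? Read them off the reaction: `C=[C:8](C/[C:6](O)=[C:2](/C)O)[OH:4]>>C=[C:8]1C[C@:6]1(O)[C:2](C)(O)[OH:4]`. A class here gathers steps in which the same bonds change; in this step a carbon-carbon bond forms, a carbon-oxygen bond forms, a carbon-oxygen bond breaks and a carbon-carbon double bond becomes a single bond; its fellow members are steps that start from one molecule, from a public data set, recomputed here. The class takes in which changing bonds share an atom and leaves out all else in a structure; in size the members go up to 10 non-hydrogen atoms.

Take the molecule you start from. It is an open chain of six carbons with three hydroxyl groups and two carbon-carbon double bonds. What sits at the reacting atoms? C8 carries the hydroxyl oxygen O4 and a double bond to a terminal methylene group, and a second methylene group links it to C6. C6 carries a hydroxyl group and is double-bonded to C2, which carries a methyl group and a hydroxyl group of its own. Which bonds change? C6-C8 forms, between two carbons that the methylene link already joins. C8-O4 breaks and C2-O4 forms, so O4 passes from C8 to C2, and C6-C2 drops to a single bond. You have four reacting atoms here, and at the saddle point they form a ring of four atoms. What is new in the product? It has a ring of three carbons, made up of C6, C8 and the methylene link. C8 now bears no oxygen, and C2 now bears two hydroxyl groups.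

On geometries from B3LYP-D3(BJ)/def2-SVP throughout: electronic energies in the gas phase, with barriers from the minimum at the reactant end of the path. -1.2 kcal/mol: by so much this step's barrier moves from B3LYP/def2-SVP, 87.3 kcal/mol, to B3LYP-D3(BJ)/def2-SVP, 86.1 kcal/mol. Its class, 125 steps computed alike, has a median of -0.6 kcal/mol for that change, with eight of ten from -1.5 kcal/mol to +0.1 kcal/mol: this step lies inside that span. Here the allowance outweighs the class's median move, -0.6 kcal/mol; take the barrier at B3LYP/def2-SVP of a next step computed alike and add the median of its class; the barrier at B3LYP-D3(BJ)/def2-SVP should lie within 0.9 kcal/mol of that: in the class itself that held for eight of ten or more of the steps. Two distances for this step: 1.2 kcal/mol between its barriers at B3LYP/def2-SVP and at B3LYP-D3(BJ)/def2-SVP as they stand, 0.6 kcal/mol once the median is added (86.7 kcal/mol): the latter is within the allowance. This step belongs to the 125 steps counted.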